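Let us begin at the reactant end of the path, before any bond has started to change. You have this reaction on the board: `CC(=O)OC[C@@:9]1(c2ccccc2)[CH2:5][C:7](=O)[O:2]1>>CC(=O)OC[C:9](c1ccccc1)=[O:2].O=[C:7]=[CH2:5]`. The step drawn here, read from left to right, is a [2+2] cycloreversion of a beta-lactone to a ketene and a carbonyl compound.

Now read the left-hand side with me. What is the reactant? It is `CC(=O)OC[C@@:9]1(c2ccccc2)[CH2:5][C:7](=O)[O:2]1`, a molecule built around a four-membered ring of one oxygen atom and three carbon atoms. Walk around that ring and you meet O2, then C7, then C5, then C9, and from C9 you are back at O2. C7 is the carbonyl carbon of the lactone, and it carries a carbonyl oxygen outside the ring. C5 is a methylene carbon with two hydrogens. C9 carries no hydrogen.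

What does C9 bear outside the ring? It bears a phenyl ring and an acetoxymethyl group, that is, a methylene group whose oxygen carries an acetyl group. C9 is also a stereocentre as drawn. And the other ring atoms? C5 bears its two hydrogens, C7 its carbonyl oxygen, and O2 nothing beyond its two ring bonds. All the substituents of the ring, then, stand on C9.

Now the right-hand side. Two molecules stand there, `CC(=O)OC[C:9](=[O:2])c1ccccc1` and `[CH2:5]=[C:7]=O`, and every atom of the reactant ends up in one of them. Which bonds have to go? Two bonds break: C5-C9 and O2-C7. These are opposite edges of the ring. The other two edges stay, and each gains in order. C5-C7 rises to a double bond. C9-O2 rises to a double bond.

Where do the ring atoms go? C9 and O2 leave as the carbonyl group of the ketone, with the phenyl ring and the acetoxymethyl group still on C9. The stereocentre at C9 is gone. C5 and C7 leave as the ketene: C7 keeps its carbonyl oxygen, and C5 is now its methylene end. The phenyl ring and the ester group come through the step as they are drawn on the left.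

Counted from the minimum at the reactant end of the path, the energies are electronic, at B3LYP-D3(BJ)/def2-SVP in the gas phase; how far a bond has come is measured by the share made of its change in Wiberg bond order from end to end of the path. This step's barrier is 47.3 kcal/mol and its reaction energy +21.0 kcal/mol. The saddle point in numbers: C5-C9 2.43 Å (bond order 0.28) and O2-C7 1.61 Å (bond order 0.61). There the two breaking bonds have come 56% of their way on the mean; in its class, 143 steps computed alike, the median is 62% and eight of ten lie between 55% and 68%: this step lies at the lower edge of that span, within a point of its end. Halved at the median of their reaction energies, +25.4 kcal/mol, these steps show a median of 57% at the saddle points of the less uphill half and of 65% in the other half: in this class the bonds have come less far at the saddle points of the less uphill steps; this step is of the less uphill half. Its class beside two others computed alike, in the order of their median reaction energies; each gives that median and the median of how far the bonds have come at the saddle points: an addition of a singlet carbene to an alkyne (a cyclopropene forms), 45 steps: -66.8 kcal/mol, 26%; a six-electron ring closure of a dienylketene to a cyclohexa-2,4-dienone, 94 steps: -28.2 kcal/mol, 28%; this step's class, 143 steps: +25.4 kcal/mol, 62%. Within 7 points of the median of this step's class: there lie eight of ten or more of its steps, and so much a next step of the class has to allow for; less far the less uphill that next step is. This step's barrier is better taken from ωB97M-V/def2-TZVP, which on the same geometries gives 55.2 kcal/mol.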